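In `C/[C:5](=[CH:3]/[C:2](=[O:4])C(F)(F)F)[O:1][C:7](=O)C(C)C` the carbon C7 is the carbonyl carbon of an isobutyryl group: it carries an isopropyl group and a doubly bonded oxygen besides its bond to O1. O1 sits on C5, which also bears a methyl group and stands in a double bond to C3. C3 has one hydrogen and is singly bonded to C2. C2 bears a trifluoromethyl group and is doubly bonded to O4. The step carries the acyl group from O1 to O4 and gives `C[C:5](=[O:1])/[CH:3]=[C:2](\[O:4][C:7](=O)C(C)C)C(F)(F)F`, in which the methyl group stands on a ketone carbon, C5, and the trifluoromethyl group on an enol carbon, C2. In the same step O4-C7 forms and O1-C7 breaks. Along the chain, C5-O1 rises to a double bond and C3-C5 drops to a single bond. C2-C3 rises to a double bond and O4-C2 drops to a single bond.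

From the structures one would expect O4 to be a reluctant nucleophile, because the trifluoromethyl group on C2 should drain electron density from it. The forecaster reasoned that the isopropyl group on C7 would leave that carbonyl not especially electrophilic. Both effects should push the barrier upward. The forecaster argued that O1 would be a good leaving group only once a tetrahedral arrangement began to build at C7. O4-C7 should therefore start to form before any appreciable lengthening of O1-C7. The forecaster pictured a single transition state on a path in two stages, an addition-like part and then an elimination-like part. The forecaster pictured the tetrahedral arrangement as a hidden intermediate and no true minimum. The forecaster reasoned that a shift of the same ester between two similar oxygens should place the transition state near the middle of the path.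

For the walk along the path, what follows is electronic energy at B3LYP-D3(BJ)/def2-SVP in the gas phase wherever nothing else is named, with each barrier counted from the minimum at the reactant end of the path. On the bonds themselves, the charges are IAO charges and the bond orders are of Wiberg's kind, in the IAO basis. The atoms to watch are the acyl carbon C7 and its two oxygens, O1 and O4: at 2% of the stretch of the path in which the bonds change the electronic energy at B3LYP-D3(BJ)/def2-SVP in the gas phase is 2.1 kcal/mol above the minimum at the reactant end of the path, with O4-C7 at 2.38 Å (bond order 0.05), O1-C7 at 1.43 Å (0.88).

Where does the transition state lie? The transition state lies at 52% of the stretch of the path in which the bonds change. For that position, the blind forecast that the transition state would be central holds: judged by how far the bond changes have come, the transition state is central. The calculation finds a barrier in electronic energy above the minimum at the reactant end of the path at B3LYP-D3(BJ)/def2-SVP in the gas phase that comes to 12.2 kcal/mol. Beside it stands a barrier in electronic energy above the minimum at the reactant end of the path at ωB97M-V/def2-TZVP//B3LYP-D3(BJ)/def2-SVP in the gas phase that comes to 14.5 kcal/mol. On the height of the climb, the blind forecast of 31.0 kcal/mol for the barrier in electronic energy above the minimum at the reactant end of the path at B3LYP-D3(BJ)/def2-SVP in the gas phase lies 18.8 kcal/mol over the calculated value.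

The product end of the stretch comes next, with the same three atoms in view: at 99% of the stretch of the path in which the bonds change the electronic energy at B3LYP-D3(BJ)/def2-SVP in the gas phase is 2.3 kcal/mol above the minimum at the reactant end of the path, with O4-C7 at 1.43 Å (bond order 0.87), O1-C7 at 2.43 Å (0.05).

Do the bonds change together or one after the other? On the new bond, O4-C7 reaches half of its change at 55% of the stretch of the path in which the bonds change. On the old one, O1-C7 reaches half of its change at 48% of that stretch. The blind forecast that O4-C7 would change before O1-C7 along the path has the numbers leaning against it: they put O1-C7 ahead, though not by enough on every measure for a firm call. The forecast that the path would run in two stages does not hold: along the path the bonds change in one stage.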